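`O=C1CC[N+:8](=[CH2:4])[N-:9]1.C1CC1[CH:7]=[CH2:2]`

The dipole `[CH2:4]=[N+:8]1CCC(=O)[N-:9]1` is a five-membered ring holding a carbonyl group. Its formal positive charge sits on N8, which bears the methylene end C4, and its formal negative charge sits on N9, which is bonded to the carbonyl carbon. The alkene has a bare end, C2, and a substituted carbon, C7: `C1CC1[CH:7]=[CH2:2]` carries a cyclopropyl group there and `CC(=O)N[CH:7]=[CH2:2]` an acetamido group. For the cyclopropyl member the reaction is drawn `O=C1CC[N+:8](=[CH2:4])[N-:9]1.C1CC1[CH:7]=[CH2:2]>>O=C1CC[N:8]2[CH2:4][CH2:2][C@H:7](C3CC3)[N:9]12`. C4-C2 forms and N9-C7 forms, so the varied group stands directly on an atom that receives a new bond.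

What should that group do to the barrier? The forecaster reasoned that the acetamido nitrogen would push its lone pair into the double bond. It expected this to raise the filled orbital of the alkene and concentrate it on C2. The forecaster argued that electrophilic C4 would then bond more readily to C2. The forecaster pictured the cyclopropyl group as a mild donor that would polarise the alkene far less. The forecaster expected the acetamido member to have the lower barrier, and it guessed how wide the gap would be.

Unless something else is named, barriers are counted from the separated molecules and given in electronic energy, in the gas phase, at ωB97M-V/def2-TZVP//B3LYP-D3(BJ)/def2-SVP. The blind forecast that the acetamido member would have the lower barrier holds: the barrier in electronic energy above the separated molecules at ωB97M-V/def2-TZVP//B3LYP-D3(BJ)/def2-SVP in the gas phase for the acetamido member, 4.6 kcal/mol, is lower than that for the cyclopropyl member, 7.7 kcal/mol. On the width of the gap, the blind forecast of 3.0 kcal/mol for the gap by which the acetamido member would lie below the other, both barriers taken in electronic energy above the separated molecules at ωB97M-V/def2-TZVP//B3LYP-D3(BJ)/def2-SVP in the gas phase, came out 0.1 kcal/mol too small, which counts as a hit. Set out from one member to the other, the barrier in electronic energy above the separated molecules at ωB97M-V/def2-TZVP//B3LYP-D3(BJ)/def2-SVP in the gas phase of the acetamido member lies 3.1 kcal/mol below that of the cyclopropyl member. Beside these barriers stands a second pair: the barrier in electronic energy above the separated molecules at B3LYP-D3(BJ)/def2-SVP in the gas phase for the acetamido member, -2.4 kcal/mol, is lower than that for the cyclopropyl member, 2.1 kcal/mol.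

What do the two transition states look like? The charges are IAO charges and the bond orders are of Wiberg's kind, in the IAO basis, at B3LYP-D3(BJ)/def2-SVP. The transition state is early in both members.

The varied group stands on C7. The bond to ask about next is N9-C7. In the optimised structures, N9-C7 at the transition state of the acetamido member, 2.45 Å, is longer than that bond at the transition state of the cyclopropyl member, 2.37 Å.

What of the other new bond, at the bare alkene end? The two members are about the same in the C4-C2 distance, the charge on C4 and the charge on C2, all at the transition state. Within the acetamido structure, at the transition state of the acetamido member, C4-C2 is further along than N9-C7.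

Which charges sit on the two atoms of the bond at the varied carbon? For the alkene carbon, the charge on C7 at the transition state of the cyclopropyl member, -0.08 e, is more negative than that at the transition state of the acetamido member, 0.00 e. On the dipole's atom, the charge on N9 at the transition state of the acetamido member, -0.34 e, is more negative than that at the transition state of the cyclopropyl member, -0.31 e.

Where does the step end? The products are `O=C1CCN2CC[C@H](C3CC3)N12` and `CC(=O)N[C@@H]1CCN2CCC(=O)N12`. For these, the reaction energy in electronic energy between the separate, relaxed molecules of the two sides at ωB97M-V/def2-TZVP//B3LYP-D3(BJ)/def2-SVP in the gas phase for the acetamido member, -43.1 kcal/mol, is higher than that for the cyclopropyl member, -47.5 kcal/mol.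

Does the N9-C7 distance at the transition state go along with the barrier here?

In this pair the lower barrier in electronic energy above the separated molecules at ωB97M-V/def2-TZVP//B3LYP-D3(BJ)/def2-SVP in the gas phase goes with the longer N9-C7 distance at the transition state.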